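Which groups sit on the reacting atoms in `COC(=O)[C:6]#[N+:7][N-:3]C.CCC[C:5]#[C:9]C>>CCC[c:5]1[c:6](C(=O)OC)[n:7][n:3](C)[c:9]1C`? An ester group sits on C6, and a triple bond joins C6 to the positively charged N7. Beside N7 stands the negatively charged N3, which carries a methyl group. In the second molecule, a triple bond joins C5 to C9. A propyl group sits on C5 and a methyl group on C9.

What must change? C6-C5 forms and N3-C9 forms, and these two new bonds close a ring of five atoms. As drawn, from left to right, this step is a 1,3-dipolar cycloaddition of a nitrile imine to an alkyne.

What would the structures lead one to look for in the barrier? The forecaster reasoned that the ester group would lower the frontier orbitals of the dipole and favour reaction with the alkyne. It also argued that the same group would stabilise the dipole in its ground state and work slightly against reactivity. It expected the propyl and methyl groups to add some cost at the transition state. The forecaster thought that bending the linear dipole would cost energy too.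

And the energy of the whole step? The forecaster reasoned that a weak, high-energy dipole and an alkyne triple bond would be exchanged for two strong sigma bonds and a ring that keeps the ester conjugated. It expected a very negative reaction energy.

How high is the climb? Here, unless something else is named, barriers are counted from the separated molecules and given in electronic energy, in the gas phase, at ωB97M-V/def2-TZVP//B3LYP-D3(BJ)/def2-SVP. The calculation arrives at a barrier of 9.9 kcal/mol at ωB97M-V/def2-TZVP//B3LYP-D3(BJ)/def2-SVP in the gas phase, in electronic energy, above the separated molecules. The blind forecast of 13.0 kcal/mol for the barrier in electronic energy above the separated molecules at ωB97M-V/def2-TZVP//B3LYP-D3(BJ)/def2-SVP in the gas phase turned out 3.1 kcal/mol too high.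

Does that figure stay put when the kind of energy changes? Next comes a barrier of 10.7 kcal/mol at ωB97M-V/def2-TZVP//B3LYP-D3(BJ)/def2-SVP in the gas phase, in electronic energy with zero-point energy, above the separated molecules. Enthalpy brings a barrier of 10.3 kcal/mol at ωB97M-V/def2-TZVP//B3LYP-D3(BJ)/def2-SVP in the gas phase, in enthalpy, above the separated molecules.

The free energy of activation is the difference in free energy between the saddle point and the starting state, the quantity that enters a rate constant. The harmonic treatment gives a barrier of 24.6 kcal/mol at ωB97M-V/def2-TZVP//B3LYP-D3(BJ)/def2-SVP in the gas phase, in free energy (harmonic, 1 atm), above the separated molecules. Treating the low modes after Grimme gives a barrier of 24.7 kcal/mol at ωB97M-V/def2-TZVP//B3LYP-D3(BJ)/def2-SVP in the gas phase, in free energy (low modes after Grimme, 1 atm), above the separated molecules.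

What does the standard state do? The harmonic treatment now gives a barrier of 22.7 kcal/mol at ωB97M-V/def2-TZVP//B3LYP-D3(BJ)/def2-SVP in the gas phase, in free energy (harmonic, 1 M), above the separated molecules. With the low modes after Grimme, the calculation reaches a barrier of 22.9 kcal/mol at ωB97M-V/def2-TZVP//B3LYP-D3(BJ)/def2-SVP in the gas phase, in free energy (low modes after Grimme, 1 M), above the separated molecules.

From where is the climb counted? So far the count has begun at the separated molecules. The complex of the two partners offers a second start, with a barrier of 14.7 kcal/mol at ωB97M-V/def2-TZVP//B3LYP-D3(BJ)/def2-SVP in the gas phase, in electronic energy, above the complex of the two partners. For that same start, the low-mode treatment shows a barrier of 15.8 kcal/mol at ωB97M-V/def2-TZVP//B3LYP-D3(BJ)/def2-SVP in the gas phase, in free energy (low modes after Grimme, 1 M), above the complex of the two partners.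

Where does the step lead? The step has a reaction energy of -114.7 kcal/mol at ωB97M-V/def2-TZVP//B3LYP-D3(BJ)/def2-SVP in the gas phase, in electronic energy, between the separate, relaxed molecules of the two sides. The blind forecast of -78.0 kcal/mol for the reaction energy in electronic energy between the separate, relaxed molecules of the two sides at ωB97M-V/def2-TZVP//B3LYP-D3(BJ)/def2-SVP in the gas phase turned out 36.7 kcal/mol too high. The path has a reaction energy of -109.4 kcal/mol at ωB97M-V/def2-TZVP//B3LYP-D3(BJ)/def2-SVP in the gas phase, in electronic energy, between the minima at the two ends of the path. The optimisation level shows a reaction energy of -104.6 kcal/mol at B3LYP-D3(BJ)/def2-SVP in the gas phase, in electronic energy, between the minima at the two ends of the path.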